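`CS[C:6](=[S:9])[O:5][C@H:8](C(=O)C(F)(F)F)[CH3:3]`

The bonds to be made and broken lie among H3, S9, C3, C8, O5 and C6, and the drawing is where to read them: `CS[C:6](=[S:9])[O:5][C@H:8](C(=O)C(F)(F)F)[CH3:3]>>CS[C:6]([SH:9])=[O:5].O=C(C(F)(F)F)[CH:8]=[CH2:3]`. As drawn, from left to right, this step is a Chugaev elimination. H3-S9 forms, and H3-C3 and C8-O5 break. O5-C6 rises to a double bond, C6-S9 drops to a single bond, and C3-C8 rises to a double bond.

The reactant is a single molecule, a xanthate ester. C6 is the thiocarbonyl carbon: it carries S9 through a double bond, O5 through a single bond, and a second sulfur that bears a methyl group. That second sulfur takes no part in the changes. O5 links C6 to C8. C8 is a stereocentre, and it carries one hydrogen, O5, C3 and a ketone carbonyl carbon, which in turn bears the trifluoromethyl group. C3 is a methyl carbon with three hydrogens, and H3 is one of them. Read along the chain, S9, C6, O5, C8 and C3 are joined in that order, with H3 on C3. At the transition state these five atoms and H3 form a ring of six atoms, and the ketone carbonyl group is s-cis to the forming C3-C8 double bond.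

Two molecules leave the step. One holds C6, now a carbonyl carbon with its double bond to O5, and S9 is a thiol sulfur bearing the former H3. The other is a vinyl ketone: C3 is a methylene end, C8 bears one hydrogen, and the stereocentre is gone.

Geometries from B3LYP-D3(BJ)/def2-SVP; on them electronic energies in the gas phase, barriers from the reactant at its lowest located minimum. -1.2 kcal/mol: by so much this step's barrier moves from M06-2X/def2-TZVP, 45.0 kcal/mol, to ωB97M-V/def2-TZVP, 43.8 kcal/mol. The class's own record, 73 steps computed alike: a median move of -1.6 kcal/mol, eight of ten from -2.0 kcal/mol to -1.1 kcal/mol: this step lies inside that span. A next step of this class computed alike: its barrier at M06-2X/def2-TZVP plus the class's median, give or take 0.5 kcal/mol, is what to expect at ωB97M-V/def2-TZVP: it held in eight of ten or more of these steps. For this step too the sum came within the allowance: 43.4 kcal/mol, 0.4 kcal/mol from its barrier at ωB97M-V/def2-TZVP; without the median added the miss is 1.2 kcal/mol; this step is one of the 73 steps counted.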